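Groups on the reacting atoms, as drawn: `CC[N-:1]/[N+:5](C)=[N:9]/C.C[C:8]#[C:3]Br>>CC[N:1]1[N:5](C)[N:9](C)[C:3](Br)=[C:8]1C`. The step drawn here, read from left to right, is a 1,3-dipolar cycloaddition of an azimine to an alkyne. The azimine is a chain of three nitrogens: N1 at one end carries an ethyl group and the formal negative charge, N5 in the middle carries a methyl group and the formal positive charge, and N9 at the other end carries a methyl group and is drawn double-bonded to N5. The triple bond of the alkyne lies between C3, which bears bromine, and C8, which bears a methyl group. Two bonds form: N9-C3 joins the methyl-bearing end nitrogen to the bromine-bearing carbon, and N1-C8 joins the ethyl-bearing end nitrogen to the methyl-bearing carbon. N9-N5 drops to a single bond, and C3-C8 drops to a double bond. The product is a five-membered ring, running N1, N5, N9, C3, C8, with no formal charge on any nitrogen. Every structure stays as optimised in the gas phase; a solvent model changes the energy alone; the zero of every barrier is the separated molecules; every barrier here is an electronic energy at B3LYP-D3(BJ)/def2-SVP. This step's barrier is 15.8 kcal/mol in a conductor-like polarizable continuum model of acetonitrile and 15.1 kcal/mol in the SMD (solvation model based on density) continuum model of acetonitrile, and the shift is -0.7 kcal/mol. Taking the 418 counted steps of the class together, the shifts centre on a median of -1.0 kcal/mol, with eight of ten inside -1.5 kcal/mol to -0.5 kcal/mol; this step belongs to those counted and lies within that span. If a further step of this class is in question, the class's rule gives that step's barrier in the SMD model of acetonitrile as the one in the conductor-like model of acetonitrile less 1.0 kcal/mol, plus or minus 0.5 kcal/mol (so far does the span reach from its median); the margin takes up the spread of the shift: how near a continuum model comes to a real solvent is another matter. With this step's own numbers the rule reads 15.8 kcal/mol less 1.0 kcal/mol, or 14.8 kcal/mol, while the SMD model of acetonitrile gives 15.1 kcal/mol; the two lie 0.3 kcal/mol apart, inside the margin; had nothing been taken off, 0.7 kcal/mol would lie between the two.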